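Bonds to make and break in `CC(=O)[N-:9][N+:7](C)=[CH2:2].C1CC1[CH:3]=[CH2:6]>>CC(=O)[N:9]1[N:7](C)[CH2:2][CH2:6][C@@H:3]1C1CC1`: C2-C6 and N9-C3 form, while C2-N7 and C6-C3 each drop to a single bond. As drawn, from left to right, this step is a 1,3-dipolar cycloaddition of an azomethine imine to an alkene. Reading the dipole as a chain of three atoms, C2, N7, N9, puts N7 in the middle. C2 is a methylene end, drawn with its double bond to N7. N7 carries the formal plus charge and a methyl group. N9 carries the formal minus charge and an acetyl group. The alkene partner is vinylcyclopropane. Its C6 is the terminal methylene, and its C3 is the inner alkene carbon, with one hydrogen and the cyclopropyl group. New in the product is a five-membered ring of N9, N7, C2, C6 and C3, with the two nitrogens as neighbours and both formal charges gone. N9 now bears the acetyl group and C3, N7 the methyl group and C2, and C3 is a stereocentre bearing the cyclopropyl group. The geometries come from B3LYP-D3(BJ)/def2-SVP; the barriers, electronic energies in the gas phase, count from the separated molecules. Between M06-2X/def2-TZVP and ωB97M-V/def2-TZVP this step's barrier moves by -0.8 kcal/mol: from 11.7 kcal/mol to 10.9 kcal/mol. Over 97 steps of the class, computed alike, that change has a median of -0.2 kcal/mol; its middle eight tenths run from -0.7 kcal/mol to +0.1 kcal/mol: this step lies under the lower end of that span. A small median move, -0.2 kcal/mol: the allowance is what to mind; the barrier at ωB97M-V/def2-TZVP of a next step computed alike is estimated by its barrier at M06-2X/def2-TZVP with the class's median added, give or take 0.5 kcal/mol: it held in eight of ten or more of these steps. 0.8 kcal/mol is this step's miss with nothing added, 0.6 kcal/mol its miss with the median added (11.7 kcal/mol gives 11.5 kcal/mol, against 10.9 kcal/mol at ωB97M-V/def2-TZVP); the second is outside the allowance. This step is itself among the 97 steps counted.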